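Which bonds have to be made and broken in `CC(=O)[C:9]1=[CH:3][CH2:10][CH:11]=[C:2](C)[CH2:6]1>>CC(=O)[c:9]1[cH:3][cH:10][cH:11][c:2](C)[cH:6]1.[H][H]`?

The step drawn here, read from left to right, is a loss of dihydrogen from a cyclohexa-1,4-diene to an arene.

One bond is new on the product side: H10-H6, which joins the two hydrogens in dihydrogen. Two bonds are gone: H10-C10 and C6-H6.

What are the molecules on the two sides? The reactant, `CC(=O)[C:9]1=[CH:3][CH2:10][CH:11]=[C:2](C)[CH2:6]1`, is a six-membered carbon ring with double bonds at C3-C9 and C2-C11. An acetyl group stands on C9 and a methyl group on C2. The product side holds dihydrogen and the arene `CC(=O)[c:9]1[cH:3][cH:10][cH:11][c:2](C)[cH:6]1`, a benzene ring with the acetyl group on C9 and the methyl group on C2, and with C6 between these two carbons.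

What sits at the reacting carbons? C10 is a ring methylene carbon that carries H10 and a second hydrogen, and its ring neighbours are C3 and C11, each with one hydrogen. C6 is a ring methylene carbon that carries H6 and a second hydrogen, and its ring neighbours are C9 and C2, the two carbons with the groups. C10 and C6 are para to each other. On the product side, each of them carries one hydrogen.

And the ring bonds? C10-C3, C10-C11, C9-C6 and C6-C2 are drawn single in the reactant. In the arene, the drawing no longer separates single from double ring bonds.

Electronic energies in the gas phase are used throughout; each reaction energy is taken between the separate, relaxed molecules of the two sides; one set of geometries, optimised at B3LYP-D3(BJ)/def2-SVP, serves both levels.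

The reaction energy of this step is 1.0 kcal/mol at B3LYP-D3(BJ)/def2-SVP, -0.7 kcal/mol at B3LYP-D3(BJ)/def2-TZVP; the shift is -1.7 kcal/mol; the two levels give the reaction energy opposite signs.

Over 117 counted steps of this class, the median shift is -1.9 kcal/mol and eight of ten fall between -2.1 kcal/mol and -1.6 kcal/mol; this step, one of those counted, lies inside that span.

For a further step of this class, its reaction energy at B3LYP-D3(BJ)/def2-SVP less 1.9 kcal/mol stands for the one at B3LYP-D3(BJ)/def2-TZVP; the margin is 0.3 kcal/mol, as far as that span reaches from the median; that margin is on the change of level alone.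

Worked on this step, 1.0 kcal/mol less 1.9 kcal/mol makes -0.9 kcal/mol; the value computed at B3LYP-D3(BJ)/def2-TZVP is -0.7 kcal/mol; 0.2 kcal/mol apart, inside the margin. For steps of this kind the more reliable ωB97M-V/def2-TZVP puts the reaction energy about 5 kcal/mol higher than B3LYP-D3(BJ)/def2-TZVP does, which would make it about +4 kcal/mol for this step. In electronic energy the step is therefore uphill, not downhill.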